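How high is the barrier of this step, `CCC[C:2]1=[C:9](C)[CH2:3][O:7][C:8](=O)[CH2:5]1>>CCC[C:2]([C:9](C)=[CH2:3])=[CH2:5].O=[C:8]=[O:7]`, and how much does that number depend on the level of theory?

Let's start with what the drawing shows. The reactant has a six-membered ring made of C2, C9, C3, O7, C8 and C5. C2 carries the propyl chain, C9 carries the methyl group, and these two atoms share the ring's double bond. C3 is a methylene group lying between C9 and O7. C5 is a methylene group lying between C2 and C8. C8 is the carbonyl carbon of the ester group, and O7 is the ring oxygen bonded to it.

Now compare the two sides. Two bonds break: C5-C8 and C3-O7. C5-C2 and C9-C3 each rise to a double bond, while C2-C9 drops to a single bond. O7-C8 rises to a double bond, and C8 leaves with both oxygens as carbon dioxide, `O=C=O`. What remains of the ring is the diene `C=C(C)C(=C)CCC`.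

The step drawn here, read from left to right, is a retro-hetero-Diels-Alder loss of carbon dioxide from a 3,6-dihydro-2-pyranone to a diene.

Your question now splits in two. How high is the saddle point, and what does the reaction energy come to? And how far do those numbers differ from level to level? The saddle point and the minima on both sides were optimised once, at B3LYP-D3(BJ)/def2-SVP.

The level is B3LYP-D3(BJ)/def2-SVP in the gas phase and the energies are given in electronic energy, unless something else is named; a barrier is counted from the reactant at its lowest located minimum.

On those structures, the calculation places the saddle point at a barrier of 38.6 kcal/mol in electronic energy above the reactant at its lowest located minimum at B3LYP-D3(BJ)/def2-SVP in the gas phase. For the two sides of the step, it has a reaction energy in electronic energy between the separate, relaxed molecules of the two sides at B3LYP-D3(BJ)/def2-SVP in the gas phase that comes to 4.5 kcal/mol.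

Next, keep every structure and the basis set, and change only the functional. Each energy from here on is a single point. This first single point gives a barrier of 44.2 kcal/mol in electronic energy above the reactant at its lowest located minimum at PBE0-D3(BJ)/def2-SVP//B3LYP-D3(BJ)/def2-SVP in the gas phase. The two sides now stand at a reaction energy in electronic energy between the separate, relaxed molecules of the two sides at PBE0-D3(BJ)/def2-SVP//B3LYP-D3(BJ)/def2-SVP in the gas phase that comes to 11.9 kcal/mol. Set against B3LYP-D3(BJ)/def2-SVP, PBE0-D3(BJ)/def2-SVP//B3LYP-D3(BJ)/def2-SVP raises the barrier, counted from the reactant at its lowest located minimum, by 5.6 kcal/mol, both in electronic energy in the gas phase.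

Finally, hold that functional and change the basis set. The saddle point then stands at a barrier of 41.6 kcal/mol in electronic energy above the reactant at its lowest located minimum at PBE0-D3(BJ)/def2-TZVP//B3LYP-D3(BJ)/def2-SVP in the gas phase. For the two sides, the calculation has a reaction energy in electronic energy between the separate, relaxed molecules of the two sides at PBE0-D3(BJ)/def2-TZVP//B3LYP-D3(BJ)/def2-SVP in the gas phase that comes to 6.8 kcal/mol. Set against B3LYP-D3(BJ)/def2-SVP, PBE0-D3(BJ)/def2-TZVP//B3LYP-D3(BJ)/def2-SVP raises the barrier, counted from the reactant at its lowest located minimum, by 3.0 kcal/mol, both in electronic energy in the gas phase.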